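Student: Here is the step: `C(/C1OC[C@@H]2C(=C(C([C@](O)([C@H]2O)C)=O)Cl)C=1)=C\[C@@H]([C@H:3]([CH3:6])[O:5][C:9](=[O:8])C)C>>[O:5]=[C:9](C)[OH:8].C[C@]1(O)C(=O)C(Cl)=C2[C@@H](COC(=C2)/C=C/[C@H](C)[CH:3]=[CH2:6])[C@@H]1O`. What is the barrier, and what does the transition state look like?

Tutor: The forecaster pictured a single cyclic transition state, with the carbonyl oxygen O8 reaching over to take H6 from the methyl carbon C6. The reaction is a loss of acetic acid from an acetate. In the reactant, O5 links C3 to C9, and C9 also bears the carbonyl oxygen O8. C6 is the terminal methyl carbon on C3, and it carries H6. In the products, O8 carries the former H6 in acetic acid, and C3 and C6 stand at the end of the chain as an alkene. O8-H6 forms, while O5-C3 and C6-H6 break. C9-O8 turns into a single bond, C9-O5 becomes a double bond, and C3-C6 becomes a double bond.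

The forecaster expected O5-C3 to stretch well ahead of the proton transfer. It reasoned that C3 would then carry positive charge and the acetate fragment negative charge. In the forecaster's view a secondary C3 should bear that charge better than a primary centre would, so the barrier should lie below that of an ethyl ester. The forecaster thought an unactivated methyl group should offer no acidity bonus, and it reasoned that a new alkene with only one substituent would give no help either. The forecaster concluded that the barrier should lie near those of simple secondary acetates. It reasoned that free energy should differ little from enthalpy, since the cyclic transition state would freeze only a few rotors. The forecaster expected O5-C3 to be clearly stretched at the saddle point, and it pictured H6 between C6 and O8, slightly closer to O8.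

Now to the calculation. Behind both geometries and energies stands OrbMol v2, which is a neural network potential. The potential was built to copy ωB97M-V/def2-TZVPD. A small network trained on similar steps at the potential's target DFT level corrected each electronic energy. As for the energies, values are gas-phase free energy (low modes after Grimme, 298 K, 1 atm), measured from the minimum at the start of the path. For this step the computation returns a barrier of 39.2 kcal/mol. The blind guess of 45.0 kcal/mol for the barrier lies 5.8 kcal/mol over the calculated value. The step also carries a 5.9 kcal/mol reaction energy between the two end minima, with the products still together as one complex. A single initial conformer underlies the barrier.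

The saddle point comes next. GFN2-xTB gave the bond orders, of Wiberg's kind. Around H6 the structure has a C6-H6 bond order of 0.47 in the transition structure and an O8-H6 bond order of 0.33. The carbon-oxygen bond on C3 stands at an O5-C3 bond order of 0.29. Around C9 the computed structure shows a C9-O8 bond order of 1.41 beside a C9-O5 bond order of 1.49. Between the two alkene carbons there is a C3-C6 bond order of 1.41.

The lengths complete the picture. The C6-H6 bond shows a C6-H6 length of 1.09 Å at the start of the path and a C6-H6 distance of 1.30 Å at the saddle. The breaking carbon-oxygen bond shows an O5-C3 length of 1.45 Å at the reactant end and an O5-C3 distance of 2.06 Å in the transition state. The guess of 2.15 Å for O5-C3 is 0.09 Å longer than the calculated value. The new bond to H6 shows O8-H6 at 0.98 Å at the product end of the path and an O8-H6 distance of 1.34 Å in the transition state. The guess of 1.28 Å for O8-H6 is 0.06 Å shorter than the calculated value. Thermal terms were taken from the uncorrected potential.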